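`F[C:2]1(CC2CC2)[N:7]=[N:4]1`

C2-N7 and C2-N4 are the bonds that must break in `F[C:2]1(CC2CC2)[N:7]=[N:4]1>>F[C:2]CC1CC1.[N:7]#[N:4]`, and no new bond forms. The step drawn here, read from left to right, is a loss of dinitrogen from a diazirine to a carbene. The reactant `F[C:2]1(CC2CC2)[N:7]=[N:4]1` holds a three-membered ring of C2, N7 and N4. N7 and N4 are joined by a double bond and bear no further substituent. Each of them has a single bond to C2. Outside the ring, C2 bears a fluorine atom and a methylene group, and the methylene group links it to a cyclopropyl ring. No atom carries a formal charge as drawn. In `F[C:2]CC1CC1`, C2 has two bonds, to the fluorine atom and the methylene group, and is the carbene carbon. N7 and N4 make up `[N:7]#[N:4]`, in which N7-N4 rises to a triple bond. Measured from the reactant at its lowest located minimum, the two barriers share one level, B3LYP-D3(BJ)/def2-SVP, which also gave geometries and harmonic frequencies; the gas counts as ideal, 1 atm, 298.15 K; in this class one molecule passes through the saddle point. Three terms lead from the electronic barrier to the free energy of activation: zero-point energy, thermal enthalpy, and minus the temperature times the entropy, each as a change. This step's correction, -2.4 kcal/mol, is the barrier in free energy, 34.2 kcal/mol, less the electronic barrier, 36.6 kcal/mol. Taken alone the entropy term amounts to -0.3 kcal/mol; with one molecule, translation is kept and rotation nearly so, and what changes is vibration. Over 106 counted steps of the class: a median correction of -2.3 kcal/mol, -3.0 kcal/mol to -1.3 kcal/mol for four in five; this step's correction lies inside that range. The rule to carry over: electronic barrier less 2.3 kcal/mol gives the barrier in free energy, within 1.0 kcal/mol for at least four in five counted steps. On this step the rule predicts 34.3 kcal/mol, the calculation finds 34.2 kcal/mol, 0.1 kcal/mol away, inside the margin.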